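`[CH:8]#[CH:3].c1cncc([S:9][OH:6])c1>>c1cncc([S@:9]([CH:3]=[CH2:8])=[O:6])c1`

`[CH:8]#[CH:3].COC(OC)[S:9][OH:6]>>COC(OC)[S@@:9]([CH:3]=[CH2:8])=[O:6]`

The two reactions shown share their class: either one, taken from left to right as drawn, is a syn addition of a sulfenic acid to an alkyne over five centres, giving the vinyl sulfoxide.

The single change between the two structures is the group on S9: a pyridine ring bound through a ring carbon in the 3-pyridyl member, and a carbon bearing two methoxy groups and one hydrogen in the dimethoxymethyl member. In both members the left-hand side holds two molecules: ethyne, with its carbons C3 and C8, and a sulfenic acid, in which S9 carries the group and the oxygen O6, and O6 carries H6. The right-hand side holds one molecule, a vinyl sulfoxide, in which S9 carries the group, O6 and a vinyl group bound through C3, while the former H6 stands on the terminal carbon C8. Two new bonds appear on the right-hand side: C3-S9 and C8-H6. O6-H6 is lost. C8-C3 is a triple bond on the left-hand side and a double bond on the right-hand side, and the link between S9 and O6 is drawn single on the left and double on the right. On each side the group sits directly on S9, an atom whose bonds change. The methoxy oxygens stand on the carbon bound to S9, and the ring nitrogen lies one ring carbon away from the carbon bound to S9.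

Only the medium changes; the reaction energies stay electronic and at B3LYP-D3(BJ)/def2-SVP; two reaction energies within 1.0 kcal/mol of each other are too close to call; otherwise the more negative one is named as the lower; either member's reaction energy is a difference between the separate, relaxed molecules of the two sides: right-hand side less left-hand side; structures are not part of the comparison: reactants and products are the gas-phase ones in both media.

The reaction energies in the gas phase are -25.9 kcal/mol (the 3-pyridyl member) and -28.1 kcal/mol (the dimethoxymethyl member): a difference of 2.2 kcal/mol, and the dimethoxymethyl member lies lower.

For the reaction energy in a conductor-like polarizable continuum model of acetonitrile the calculation returns -23.9 kcal/mol for the 3-pyridyl member and -26.4 kcal/mol for the dimethoxymethyl member; the dimethoxymethyl member's reaction energy is the lower of the two, by 2.5 kcal/mol.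

The difference, the dimethoxymethyl member's reaction energy less the 3-pyridyl member's, is itself a reaction energy: that of a formal exchange, the dimethoxymethyl member's reaction run forwards and the 3-pyridyl member's run backwards.

The 3-pyridyl member's reaction energy shifts by +2.0 kcal/mol between the gas phase and the conductor-like model of acetonitrile; the dimethoxymethyl member's shifts by +1.7 kcal/mol; the difference was -2.2 kcal/mol and becomes -2.5 kcal/mol: a change of 0.3 kcal/mol.

From 200 reactions of this class 279 pairs were formed and counted: the median shift of a reaction energy is 0.9 kcal/mol in size, the median change of a difference 0.5 kcal/mol; eight in ten differences change by 1.0 kcal/mol or less; 191 pairs can be ranked in the gas phase, and in the conductor-like model of acetonitrile the ranking is unchanged in 176, reversed in none and lost, as too close, in 15; this pair is one of the pairs counted for the class.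

Looking ahead to the next pair of this class, estimate the difference in the conductor-like model of acetonitrile by the one in the gas phase; eight times out of ten the two lie within 1.0 kcal/mol; in 176 of the 191 ranked pairs the lower member stays the same; one reaction energy alone shifts by 0.9 kcal/mol in the median, more than the 0.5 kcal/mol of a difference but short of double; what is measured is the change of medium, not the error of the continuum model.

Held against that rule, this pair's difference changes by 0.3 kcal/mol, within the rule's 1.0 kcal/mol; the dimethoxymethyl member stays the lower member, in the gas phase and in the conductor-like model of acetonitrile.

How often such an estimate holds was counted on some computed cases of the class; for further cases it may hold less often.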